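`C[C@:2]12[CH:8]=[CH:1][C@H:3]([C:6](=O)[O:4]1)[C:10](CO)=[CH:11]2>>C[c:2]1[cH:8][cH:1][cH:3][c:10](CO)[cH:11]1.O=[C:6]=[O:4]`

`O=[C:6]1[C@@H:3]2[CH:1]=[CH:8][C@:2](C(F)(F)F)([O:4]1)[CH:11]=[C:10]2CO>>O=[C:6]=[O:4].OC[c:10]1[cH:3][cH:1][cH:8][c:2](C(F)(F)F)[cH:11]1`

As drawn, from left to right, either reaction is a retro-Diels-Alder loss of carbon dioxide from the bicyclic adduct of a 2-pyrone and an alkyne.

The single change between the two structures is the group on C2: a methyl group in the methyl member, a trifluoromethyl group in the trifluoromethyl member. The rest of the two drawings is the same, except that the bicyclic frameworks are drawn as mirror images; the hand is arbitrary, since either enantiomer of each member reacts in the same way. Each reactant is a bicyclic lactone: a six-membered carbon ring with two carbon-carbon double bonds, spanned across opposite positions by a two-atom bridge of one carbonyl carbon and one ring oxygen. In the labels, C1-C8 and C10-C11 are the two double bonds, the bridge runs from C2 through O4 and C6 to C3, and C10 carries a hydroxymethyl group. C3 carries a hydrogen.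

In both members two bonds break, C3-C6 and C2-O4, and no new bond forms. C6 and O4 leave with the carbonyl oxygen as carbon dioxide, in which O4-C6 rises to a double bond. The varied group stands directly on a reacting atom: C2 is one end of the breaking C2-O4 bond, and the group stays attached to C2 in the product. The other product is a benzene ring made up of C1, C2, C3, C8, C10 and C11, with the hydroxymethyl group on C10 and the varied group on C2, the two positions separated by C11. The methyl member gives the methyl-substituted benzyl alcohol, the trifluoromethyl member the trifluoromethyl-substituted one.

Which barrier is the lower is said only for gaps over 1.0 kcal/mol; both members' barriers are counted from the reactant at its lowest located minimum; electronic energy and the level B3LYP-D3(BJ)/def2-SVP apply to every barrier here; no structure is optimised anew in the solvent model: the geometries are the gas-phase ones.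

The methyl member's barrier stands at 10.7 kcal/mol and the trifluoromethyl member's at 14.7 kcal/mol in the gas phase; the methyl member's is the lower by 4.0 kcal/mol.

In a conductor-like polarizable continuum model of acetonitrile the barrier is 11.0 kcal/mol for the methyl member and 13.7 kcal/mol for the trifluoromethyl member: the methyl member has the lower barrier, by 2.7 kcal/mol.

Set against the gas phase, the conductor-like model of acetonitrile moves the methyl member's barrier by +0.3 kcal/mol and the trifluoromethyl member's by -1.0 kcal/mol; taken as the trifluoromethyl member's barrier less the methyl member's, the gap is +4.0 kcal/mol in the gas phase and +2.7 kcal/mol in the conductor-like model of acetonitrile, a move of 1.3 kcal/mol.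

Across 329 counted pairs of 247 reactions in this class, the median size of a barrier's move is 1.0 kcal/mol, that of a gap's move 0.4 kcal/mol; 0.7 kcal/mol or less is the move of eight gaps in ten; 129 of the pairs have a gap that is called in the gas phase: in the conductor-like model of acetonitrile the order is kept in 109 of these, turned round in none and too close to call in 20; this pair is one of those counted.

If a further pair of this class is in question, what the gap is in the gas phase serves as the estimate in the conductor-like model of acetonitrile, and eight of ten stay within 0.7 kcal/mol of that; the barriers themselves move at least twice as far: 1.0 kcal/mol in the median against 0.4 kcal/mol; what is counted is what the change of medium does to a pair's gap, not the error of the continuum model.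

With 1.3 kcal/mol, the move of this pair's gap lies beyond the allowance of 0.7 kcal/mol; the order of the two holds, with the methyl member the lower in the gas phase as in the conductor-like model of acetonitrile.

How often such an estimate holds was counted on some computed cases of the class; for further cases it may hold less often.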